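`CC(C)/[CH:1]=[S+:2]/[O-:9].C/[CH:4]=[CH:5]\C(F)(F)F`

The ring of five reacting atoms at the transition state, C1, S2, O9, C4 and C5, is where the bonds change, and the reaction as drawn shows how two partners supply those atoms: `CC(C)/[CH:1]=[S+:2]/[O-:9].C/[CH:4]=[CH:5]\C(F)(F)F>>CC(C)[C@H:1]1[S:2][O:9][C@@H:4](C)[C@H:5]1C(F)(F)F`.

One partner, `CC(C)/[CH:1]=[S+:2]/[O-:9]`, supplies a chain of three of them. C1 carries one hydrogen and the isopropyl group and is drawn with a double bond to S2. S2 bears a positive formal charge and is joined by a single bond to O9, which bears a negative formal charge. The other partner, `C/[CH:4]=[CH:5]\C(F)(F)F`, supplies the two alkene carbons. C4 carries a methyl group, C5 carries a trifluoromethyl group, each has one hydrogen, and the two groups are drawn cis across the double bond.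

What can link these partners? The chain has two ends, C1 and O9, and the alkene has two carbons, so two new bonds can close a ring. Which end meets which carbon is read from the product, `CC(C)[C@H:1]1[S:2][O:9][C@@H:4](C)[C@H:5]1C(F)(F)F`: C1 is bonded to C5, and O9 is bonded to C4. The carbon with the isopropyl group thus stands next to the carbon with the trifluoromethyl group, and the carbon with the methyl group carries the oxygen. In the drawn product the ring runs from C1 through S2, O9, C4 and C5 back to C1, five atoms with sulfur and oxygen adjacent. S2 and O9 are neutral as drawn there, and S2 has two single bonds, one to C1 and one to O9. C1, C4 and C5 are stereocentres in the product as drawn. The step passes through an endo transition state. How high is its barrier?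

No structure was relaxed in a solvent: each number there rests on single points at the gas-phase geometries and is set against the gas phase; energies are electronic, at B3LYP-D3(BJ)/def2-SVP, the barrier counted from the complex of the two partners; 0.5 kcal/mol or less counts as about the same. In the calculation the step has a barrier of 14.6 kcal/mol in the gas phase. The conductor-like model raises the barrier by 0.9 kcal/mol in acetonitrile and raises it by 0.5 kcal/mol in toluene: the second counts as about the same as in the gas phase. SMD raises the barrier by 0.5 kcal/mol in acetonitrile and raises it by 0.3 kcal/mol in toluene: both count as about the same as in the gas phase. The conductor-like model and SMD lie within 0.5 kcal/mol of each other in the barrier, for each solvent. Charges are IAO charges. The labelled atoms are C1, S2 and O9 of the three-atom chain and C4 and C5 of the alkene: C1-C5 forms, O9-C4 forms, C1-S2 drops to a single bond and C5-C4 drops to a single bond. The labelled atoms bear 0.48 e less charge, whatever its sign, at the transition state than at the reactant end of the path. Of every 100 steps computed alike whose labelled atoms bear over 0.10 e less charge, signs aside, at the transition state, acetonitrile in the conductor-like model lowers the barrier in 31, leaves it about the same in 35 and raises it in 34: this step is one of the 34 with the higher barrier; in SMD acetonitrile leaves this step's barrier about the same. The def2-SVP basis is too small for the bonds of oxidised sulfur. B3LYP-D3(BJ)/def2-SVP puts this step's gas-phase barrier too low: on the same geometries ωB97M-V/def2-TZVP gives 22.9 kcal/mol.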